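Look at the two molecules as drawn before anything else. One partner is plain ethylene, `[CH2:5]=[CH2:9]`, whose two carbons C5 and C9 carry only hydrogens. The other is `C[O:3][C:4](N)(OO)[OH:8]`. Its carbon C4 has four neighbours: an amino group, a hydroperoxy group, a methoxy group attached through O3, and a hydroxyl group whose oxygen is O8 and whose hydrogen is H8.

What has to happen? The products are `N[C:4](=[O:8])OO` and `[CH3:5][CH2:9][O:3]C`. C5-H8 forms and C9-O3 forms, H8-O8 breaks and O3-C4 breaks. C4-O8 rises to a double bond, and C9-C5 drops to a single bond. The reacting atoms C5, C9, O3, C4, O8 and H8 make up a ring of six atoms at the transition state.

What would you say from the drawing alone? A forecaster who saw only the structures expected a costly step. The forecaster reasoned that the alkene carbons would take up a proton and an oxygen only reluctantly. It reasoned also that the hydroxyl proton should be hard to give away. On the sequence, the forecaster argued that the growing carbonyl and the departing proton would push O3 off C4 while C9 was still distant. O3 was then expected to bond to C9 only afterwards. From this the forecaster concluded that the transition state would be late, with the carbonyl largely made. The forecaster pictured a path in two stages through one saddle: proton delivery, carbonyl formation and release of O3 would come in the opening stage, and closure of the new carbon-oxygen bond would be the second.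

Now walk the path with me. Two conventions come beforehand. On energies, barriers are counted from the complex of the two partners; unless something else is named they are given in electronic energy, in the gas phase, at B3LYP-D3(BJ)/def2-SVP. On the bonding measures, by bond order is meant the Wiberg bond order in the IAO basis, by charge the IAO charge.

Where do the atoms stand at the reactant end? Keep your eye on H8, sitting between O8 and C5, and on O3, sitting between C4 and C9: 2% into the stretch of the path in which the bonds change, the electronic energy at B3LYP-D3(BJ)/def2-SVP in the gas phase stands at 14.9 kcal/mol above the complex of the two partners; C5-H8 is 1.83 Å long (bond order 0.07), C9-O3 is 2.25 Å long (0.06), H8-O8 is 0.98 Å long (0.76), O3-C4 is 1.40 Å long (0.93).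

How high is the top? For the summit the calculation gives a barrier of 40.1 kcal/mol in electronic energy above the complex of the two partners at B3LYP-D3(BJ)/def2-SVP in the gas phase. A single-point energy on the same geometry yields a barrier of 46.1 kcal/mol in electronic energy above the complex of the two partners at ωB97M-V/def2-TZVP//B3LYP-D3(BJ)/def2-SVP in the gas phase. On the height, the blind forecast of 42.0 kcal/mol for the barrier in electronic energy above the complex of the two partners at B3LYP-D3(BJ)/def2-SVP in the gas phase was 1.9 kcal/mol too high, which counts as a hit.

And where along the way does that summit sit? The transition state comes at 40% of the stretch of the path in which the bonds change. As for its character, the blind forecast that the transition state would be late does not hold: judged by how far the bond changes have come, the transition state is central.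

Next, go to the product end and look at the same four bonds again, asking which oxygen still has a partner in H8 and which carbon O3 now belongs to: 96% into the stretch of the path in which the bonds change, the electronic energy at B3LYP-D3(BJ)/def2-SVP in the gas phase stands at 4.1 kcal/mol below the complex of the two partners; C5-H8 is 1.08 Å long (bond order 0.92), C9-O3 is 1.45 Å long (0.93), H8-O8 is 1.88 Å long (0.03), O3-C4 is 2.04 Å long (0.14).

Do the four bonds change one after the other? The blind forecast that O3-C4 would change before C9-O3 along the path stays open: the calculation does not settle it.

That leaves the number of stages, and here the forecast that the path would run in two stages does not hold: along the path the bonds change in one stage.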